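`FC(F)(F)[N:6]=[C:3]=[N:5]C(F)(F)F.[O:9]=[CH:7][OH:10]`

Read the bonds N6-H10, C3-O9 and O10-H10 off this drawing: `FC(F)(F)[N:6]=[C:3]=[N:5]C(F)(F)F.[O:9]=[CH:7][OH:10]>>FC(F)(F)[NH:6]/[C:3](=[N:5]/C(F)(F)F)[O:9][CH:7]=[O:10]`. The step drawn here, read from left to right, is an addition of a carboxylic acid to a carbodiimide over a ring of six, giving the O-acylisourea.

The left side holds two separate molecules. The carbodiimide `FC(F)(F)[N:6]=[C:3]=[N:5]C(F)(F)F` has its central carbon C3 doubly bonded to N5 and to N6, and a trifluoromethyl group sits on each of those nitrogens. The acid `[O:9]=[CH:7][OH:10]` is formic acid, with O9 as its carbonyl oxygen and O10 as its hydroxyl oxygen, and H10 is the hydrogen on O10. The right side holds a single molecule, `[O:10]=[CH:7][O:9]/[C:3](=[N:5]\C(F)(F)F)[NH:6]C(F)(F)F`. Two bonds form and one breaks. O10-H10 breaks and H10 ends up on N6, where N6-H10 forms; N6 now carries the former H10 and its trifluoromethyl group, with C3 as its third partner. Of the two nitrogens, only N6 receives a hydrogen. C3-O9 forms, which puts O9 between C3 and C7 as the link between the former carbodiimide and the former acid. C3 ends with three neighbours, N5, N6 and O9. N6-C3 drops to a single bond. O9-C7 drops to a single bond as well, and C7-O10 rises to a double bond. The oxygen that held H10 on the left is the carbonyl oxygen on the right. No atom carries a formal charge on either side of the drawing.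

Throughout this class two molecules become one; a single level serves throughout, B3LYP-D3(BJ)/def2-SVP in the gas phase, for geometries and harmonic frequencies too; for both reaction energies the reactant side's energy is taken off the product side's: a difference between the separate, relaxed molecules of the two sides; 298.15 K, every species an ideal gas at 1 atm; the entropy term means minus the temperature times the entropy of the product side less that of the reactant side, so lost entropy shows as a plus. This step's reaction energy: -22.0 kcal/mol in electronic energy, -6.0 kcal/mol in free energy; the correction is +16.0 kcal/mol. Two molecules end as one, so free motion has turned into vibration: the entropy term alone comes to +14.2 kcal/mol; zero-point energy and thermal enthalpy make up the other +1.8 kcal/mol of the correction. Over 30,148 computed steps of every class in which two molecules become one (up to 28 non-hydrogen atoms), the median correction is +18.1 kcal/mol, four in five from +16.0 kcal/mol to +19.8 kcal/mol; so the rule by the count of molecules reads, for a step of no known class: its electronic reaction energy plus 18.1 kcal/mol, with 2.1 kcal/mol as the margin. The margin is too narrow for some kinds of joining, though, whose correction is only about 15 kcal/mol. Narrowed to this class (71 counted steps) the median correction is +15.3 kcal/mol and four in five fall between +14.6 kcal/mol and +16.4 kcal/mol; this step lies inside that range. The class's rule gives a further step's reaction energy in free energy as its electronic reaction energy plus 15.3 kcal/mol, and its margin is 1.1 kcal/mol, that range's farthest reach from its median, which covers at least four in five of the counted steps; both margins are on the correction between the two kinds of energy, neither on the level's own error. On this step, by the count of molecules alone, -22.0 kcal/mol plus 18.1 kcal/mol gives -3.9 kcal/mol, which lies 2.1 kcal/mol from the computed -6.0 kcal/mol: inside the count's margin of 2.1 kcal/mol. With the class's median instead, -22.0 kcal/mol plus 15.3 kcal/mol makes -6.7 kcal/mol, 0.7 kcal/mol away from the computed -6.0 kcal/mol, inside the class's margin of 1.1 kcal/mol; the nearer estimate is the class's.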